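Two bonds have to be made in `CC(C)=[C:8]=[O:5].O=[C:9]=[CH:4]c1cccs1>>CC(C)=[C:8]1[O:5][C:9](=O)[C@@H:4]1c1cccs1`: C4-C8 and C9-O5. What about the double bonds of the two partners? C4-C9 drops to a single bond, and C8-O5 drops to a single bond too.

Look at each partner in turn. In `CC(C)=[C:8]=[O:5]`, C8 stands between O5 and the carbon with the two methyl groups, with a double bond on each side. In `O=[C:9]=[CH:4]c1cccs1`, C9 stands between its oxygen and C4, and C4 carries the thiophene ring and one hydrogen. What do you have once both new bonds stand? The product `CC(C)=[C:8]1[O:5][C:9](=O)[C@@H:4]1c1cccs1` has a four-membered ring of three carbons and one oxygen. Outside that ring, C8 keeps its double bond to the carbon with the methyl groups, and C9 keeps its carbonyl oxygen.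

The step drawn here, read from left to right, is a [2+2] cycloaddition of two ketenes to a 4-alkylidene beta-lactone (the diketene type).

Where does the geometry come from? The saddle point and the minima on both sides were optimised at B3LYP-D3(BJ)/def2-SVP, and every other level you meet today is a single point on those geometries. So what happens to the barrier when you change the level? In which direction does each number shift, and by how much?

Keep the convention in mind: the level is B3LYP-D3(BJ)/def2-SVP in the gas phase and the energies are given in electronic energy, unless something else is named; a barrier is counted from the separated molecules.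

Take the shifts, and start with the level whose name differs only in its basis set: in electronic energy in the gas phase, the change from B3LYP-D3(BJ)/def2-SVP to B3LYP-D3(BJ)/6-31G(d)//B3LYP-D3(BJ)/def2-SVP lowers the barrier, counted from the separated molecules, by 2.3 kcal/mol. Now both parts of the level's name are new: in electronic energy in the gas phase, the change from B3LYP-D3(BJ)/def2-SVP to M06-2X/def2-TZVP//B3LYP-D3(BJ)/def2-SVP raises the barrier, counted from the separated molecules, by 4.2 kcal/mol. Keep that basis set and take the next functional: in electronic energy in the gas phase, the change from B3LYP-D3(BJ)/def2-SVP to PBE0-D3(BJ)/def2-TZVP//B3LYP-D3(BJ)/def2-SVP moves the barrier, counted from the separated molecules, by 1.0 kcal/mol, which counts as about the same. Once more with that basis set: in electronic energy in the gas phase, the change from B3LYP-D3(BJ)/def2-SVP to ωB97M-V/def2-TZVP//B3LYP-D3(BJ)/def2-SVP raises the barrier, counted from the separated molecules, by 2.1 kcal/mol. The remaining level brings a further basis set: in electronic energy in the gas phase, the change from B3LYP-D3(BJ)/def2-SVP to ωB97X-D/6-311+G(d,p)//B3LYP-D3(BJ)/def2-SVP raises the barrier, counted from the separated molecules, by 3.9 kcal/mol.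

What does that leave for the barrier itself? Level after level on the same structures (the saddle point and the minima on both sides, from B3LYP-D3(BJ)/def2-SVP), the barrier in electronic energy above the separated molecules in the gas phase reads 20.4 kcal/mol at B3LYP-D3(BJ)/def2-SVP, 18.1 kcal/mol at B3LYP-D3(BJ)/6-31G(d), 24.6 kcal/mol at M06-2X/def2-TZVP, 19.4 kcal/mol at PBE0-D3(BJ)/def2-TZVP, 22.5 kcal/mol at ωB97M-V/def2-TZVP and 24.3 kcal/mol at ωB97X-D/6-311+G(d,p).

Now turn to the product end of the step, in the same order of levels. In the calculation, the series opens with a reaction energy of -31.8 kcal/mol in electronic energy between the separate, relaxed molecules of the two sides at B3LYP-D3(BJ)/def2-SVP in the gas phase. Next stands a reaction energy of -33.2 kcal/mol in electronic energy between the separate, relaxed molecules of the two sides at B3LYP-D3(BJ)/6-31G(d)//B3LYP-D3(BJ)/def2-SVP in the gas phase. Then comes a reaction energy of -30.7 kcal/mol in electronic energy between the separate, relaxed molecules of the two sides at M06-2X/def2-TZVP//B3LYP-D3(BJ)/def2-SVP in the gas phase. You then meet a reaction energy of -34.7 kcal/mol in electronic energy between the separate, relaxed molecules of the two sides at PBE0-D3(BJ)/def2-TZVP//B3LYP-D3(BJ)/def2-SVP in the gas phase. The next entry is a reaction energy of -33.4 kcal/mol in electronic energy between the separate, relaxed molecules of the two sides at ωB97M-V/def2-TZVP//B3LYP-D3(BJ)/def2-SVP in the gas phase. Closing the series is a reaction energy of -32.2 kcal/mol in electronic energy between the separate, relaxed molecules of the two sides at ωB97X-D/6-311+G(d,p)//B3LYP-D3(BJ)/def2-SVP in the gas phase.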